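For the 2-methoxyphenyl member the reaction as drawn is `COc1ccccc1[C:6]1=[CH:8][CH2:3][O:5][S@@:2](=O)[CH2:7]1>>COc1ccccc1[C:6]([CH:8]=[CH2:3])=[CH2:7].O=[S:2]=[O:5]`, and for the hydrogen member it is `O=[S@@:2]1[CH2:7][CH:6]=[CH:8][CH2:3][O:5]1>>O=[S:2]=[O:5].[CH2:7]=[CH:6][CH:8]=[CH2:3]`. Read from left to right, both reactions drawn here are of one class: each is a retro-hetero-Diels-Alder loss of sulfur dioxide from a sultine to a diene.

In the 2-methoxyphenyl member and the hydrogen member alike, the reactant is a six-membered ring made up of C6, C8, C3, O5, S2 and C7, with a double bond between C6 and C8. S2 also carries an oxygen outside the ring. C3 and C7 are methylene carbons: C3 is bonded to O5, and C7 to S2. In both reactions two bonds break, C7-S2 and C3-O5, and no bond forms between atoms that were unbonded in the reactant. Within the chain that remains, C7-C6 rises to a double bond, C8-C3 rises to a double bond and C6-C8 drops to a single bond. O5-S2 rises to a double bond as well.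

The one group that is changed sits on C6. The 2-methoxyphenyl member has a benzene ring there, with a methoxy group on the ring carbon adjacent to the point of attachment; the hydrogen member has a hydrogen there. C6 belongs to neither of the two bonds that break, and it is directly bonded to C7, an atom that loses its bond to S2. The products are sulfur dioxide, made of S2, O5 and the outer oxygen, and a diene with the chain C7, C6, C8, C3: butadiene for the hydrogen member, and butadiene bearing the 2-methoxyphenyl group on C6 for the 2-methoxyphenyl member.

All barriers here come from one level, B3LYP-D3(BJ)/def2-SVP, in the gas phase; both kinds of energy rest on the geometries computed at B3LYP-D3(BJ)/def2-SVP, and the harmonic frequencies are computed there too; a barrier means, for both members, the height above the reactant at its lowest located minimum; two barriers that lie 1.0 kcal/mol or less apart count as too close to call; the free energies are for 298.15 K, each molecule taken as an ideal gas at 1 atm. The 2-methoxyphenyl member's barrier stands at 19.6 kcal/mol and the hydrogen member's at 21.5 kcal/mol in electronic energy: the two lie 1.9 kcal/mol apart, and the 2-methoxyphenyl member has the lower barrier. In free energy one finds a barrier of 18.2 kcal/mol for the 2-methoxyphenyl member and of 19.5 kcal/mol for the hydrogen member, a gap of 1.3 kcal/mol with the 2-methoxyphenyl member as the lower. The barriers move by -1.4 kcal/mol for the 2-methoxyphenyl member and by -2.0 kcal/mol for the hydrogen member between electronic energy and free energy; with its sign, as the hydrogen member's barrier less the 2-methoxyphenyl member's, the gap reads +1.9 kcal/mol and then +1.3 kcal/mol: a move of 0.6 kcal/mol. Taking the counted pairs of the class together, 240 pairs of 221 reactions, by size, the median move is 2.0 kcal/mol for a barrier and 0.3 kcal/mol for a gap, and eight gaps of ten move by 0.6 kcal/mol or less; counted over the 117 pairs whose gap is called in electronic energy: the same order in free energy in 109, the other order in none, too close to call in 8; this pair is one of those counted. As for a further pair of this class, carry the gap over from electronic energy to free energy unchanged and allow 0.6 kcal/mol, which covers eight cases of ten; against a gap's 0.3 kcal/mol, a barrier's own median move is 2.0 kcal/mol: twice as much or more; these numbers leave aside how near the harmonic treatment comes to the truth. For this pair the gap's move is 0.6 kcal/mol: within the 0.6 kcal/mol of eight in ten; the pair's order holds: the 2-methoxyphenyl member has the lower barrier in electronic energy and in free energy.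

How often such an estimate holds was counted on some computed cases of the class; for further cases it may hold less often.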